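What does a reader see first in `[H]/[N:8]=[C:9](\N)[C:2](/C=C\C)=[CH2:7]`? The forecaster thought at once of a cyclic hydrogen transfer joined to a fragmentation. The reaction as drawn is `[H]/[N:8]=[C:9](\N)[C:2](/C=C\C)=[CH2:7]>>[NH2+]=[C-:9][NH2:8].C/C=C\[C:2]#[CH:7]`. Read off the structures: N8 is the imine nitrogen, doubly bonded to C9; C9 carries an amino group and is singly bonded to C2; C2 is doubly bonded to the methylene carbon C7, which bears H7. Between reactant and products N8-H7 forms, C9-C2 breaks and C7-H7 breaks. The products are `[NH2:8][C-:9]=[NH2+]`, with a divalent carbon at C9, and `[CH:7]#[C:2]/C=C\C`, where C2 and C7 share a triple bond.

How high should the barrier be? The forecaster reasoned that the products would lie high above the reactant, since a carbon-carbon single bond is given up and a divalent carbon is made. It thought that the new pi bond of the alkyne and the donation of the two amino groups into C9 would repay only part of that cost. The barrier was expected to exceed the reaction energy by a margin of its own. The forecaster argued that a ring this small would force a bent hydrogen transfer out of a strong vinylic bond. It reasoned also that C2 and C7 would have to approach linearity while tied into the ring.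

What should the saddle point look like? The forecaster inferred that a step so costly in energy would have a late, product-like transition state. It expected C9-C2 to be much stretched, since the stabilised carbene should leave readily once N8 takes on hydrogen. The forecaster pictured H7 as stretched away from C7 and already closer to N8.

The RGD1 data set gives the saddle point and the energies: electronic energies at B3LYP-D3/TZVP in the gas phase, each side as the set optimised it, each molecule on its own. Ours, on the set's geometries, are the bond orders (Wiberg, IAO basis) and the IAO charges, at B3LYP-D3(BJ)/def2-SVP. The set assigned the saddle point to this reaction with a trained classifier, and it reports no path followed from it at a DFT level.

A sceptic asks for the geometry before any energy. The reacting atoms form a ring of five atoms at the saddle point, made of H7, C7, C2, C9 and N8. How long is the breaking carbon-carbon bond there? The optimised saddle point has a C9-C2 distance of 2.18 Å at the transition state. The forecast of 2.20 Å for C9-C2 is 0.02 Å longer than the calculated value and counts as a hit.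

Where is the hydrogen? The same structure shows a C7-H7 distance of 2.04 Å, beside an N8-H7 distance of 1.04 Å. On the distance from carbon to hydrogen: the forecast of 1.45 Å for C7-H7 is 0.59 Å shorter than the calculated value.

Lengths alone do not say what remains of a bond, and the bond orders have to be asked as well. On the two breaking bonds, the bond order of C9-C2 at the transition state, 0.33, is larger than that of C7-H7, 0.10. The forming bond comes with a bond order of 0.79 for N8-H7 at the transition state. Two of the bonds that only change their order show a bond order of 1.52 for C9-N8 and a bond order of 2.46 for C2-C7; the remaining one, from C9 to the unlabelled nitrogen, goes from single to double as drawn.

How far has each bond come, set against reactant and products? For the hydrogen transfer, C7-H7 has made 89% of its change in bond order at the transition state, and N8-H7 has made 87% of its change in bond order. For the carbon-carbon bond, C9-C2 has made 67% of its change in bond order. Set side by side, C7-H7 is further along than C9-C2 at the transition state. As an overall figure, the three forming and breaking bonds have made 81% of their change in bond order on average at the transition state. As to the position of the saddle point, the blind forecast that the transition state would be late holds: the transition state is late.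

Only now the energies. What does the fragmentation cost between reactant and products? The data set's energies yield a 58.6 kcal/mol reaction energy. What is left for the way back? The calculation has a reverse barrier above the separate products that comes to 16.6 kcal/mol. And the climb itself? It comes out as a barrier of 75.2 kcal/mol above the reactant. The blind forecast of 88.0 kcal/mol for the barrier lies 12.8 kcal/mol over the calculated value.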